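`O=[C:7]1[CH2:8][CH2:1][C@H:2]1F`

Bonds to account for: C2-C1 breaks and C8-C7 breaks. C2-C7 rises to a double bond, and C1-C8 rises to a double bond. Note for later: those four are all the edges of the ring, so every ring bond is involved and none is a spectator.

The starting material is `O=[C:7]1[CH2:8][CH2:1][C@H:2]1F`, a four-membered ring ketone with one fluorine on it. Walking round the ring: C7 is the carbonyl carbon, with its oxygen outside the ring, and it is bonded to C8 and to C2. C8 and C1 are two methylene carbons, joined to each other. C1 is bonded to C2, and C2 closes the ring back onto C7. C2 carries the fluorine and one hydrogen, and it is drawn as a stereocentre. So the only substituent sits on a reacting atom, right next to the carbonyl carbon. C8 and C1 carry hydrogens and nothing else.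

One molecule goes in and two come out. The first product is `O=[C:7]=[CH:2]F`, fluoroketene: a chain of oxygen, C7 and C2, with C7 doubly bonded on both sides. The oxygen stays on C7. The fluorine stays on C2, along with its hydrogen, and C2 now has three neighbours and carries no stereo mark. The second product is `[CH2:8]=[CH2:1]`, ethene, made of C8 and C1 with two hydrogens on each.

So the ring atoms split into two pairs: C7 and C2 in one product, C8 and C1 in the other. Both heteroatoms end up in the fluoroketene.

This reaction's class has a card, which rests on 32 reactions of our own computing; each is, as drawn, a [2+2] cycloreversion of a cyclobutanone to a ketene and an alkene, and has a path that joins its two ends; all of them start from a 2-substituted cyclobutanone or a 3-substituted cyclobutanone. A barrier counts from the minimum at the reactant end of the path; all energies are electronic, at ωB97M-V/def2-TZVP//B3LYP-D3(BJ)/def2-SVP in the gas phase. From 49.3 kcal/mol to 58.6 kcal/mol run the middle eight tenths of the card's barriers; the median of all is 55.2 kcal/mol. As an estimate for a member left out, the median of the others has a mean absolute error of 3.6 kcal/mol; for 41% of the members it lies within two kcal/mol. The card's estimate for this reaction, made without it, comes to 55.1 kcal/mol. Computed for this reaction itself, the barrier is 59.8 kcal/mol. Among the card's barriers this one lies over the upper end of the span that holds eight of ten. The estimate is 4.7 kcal/mol too low; this miss is larger than the card's mean error, 3.6 kcal/mol. At the saddle point, C2-C1: between 2.46 Å and 2.65 Å in eight of ten of the card's reactions, 2.58 Å by the card's estimate, 2.60 Å in the calculation; C8-C7: between 1.68 Å and 1.81 Å in eight of ten of the card's reactions, 1.73 Å by the card's estimate, 1.72 Å in the calculation. The saddle point is central, judged by how far the bond changes have come.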